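Bonds to make and break in `CC(C)[C-:1]([CH:6]=[CH2:7])[N+:2]#[C:9]C>>CC(C)[C:1]1=[CH:6][CH2:7][C:9](C)=[N:2]1`: C9-C7 forms, and it is the one new bond between atoms that were apart. As drawn, from left to right, this step is a 1,5-electrocyclisation of a C-vinyl nitrile ylide. On the left stands one open-chain molecule, carrying a formal minus charge on C1 and a formal plus charge on N2. C1 bears an isopropyl group and the vinyl group made of C6 and C7. C7 is the methylene end of that vinyl group. C9, the carbon triply bonded to N2, bears a methyl group. The right side is one molecule, a ring of five atoms: C1, C6, C7, C9 and N2, with neither formal charge left. Nothing breaks outright. C1-C6 rises to a double bond, C6-C7 drops to a single bond, and the triple bond at N2 is drawn as a double bond in the ring. Both reaction energies are differences between the reactant and the product, each at its lowest located minimum, product side less reactant side; geometries, harmonic frequencies and energies are all computed at B3LYP-D3(BJ)/def2-SVP in the gas phase; the class is one in which one molecule becomes another. In electronic energy the reaction energy is -43.1 kcal/mol, with zero-point energy -41.3 kcal/mol: this step's correction comes to +1.8 kcal/mol. Every vibration keeps some energy even at absolute zero, its zero-point energy; no molecule is gained or lost here, so the correction reflects stiffer or softer vibrations, not more or fewer of them. Leaving the class aside and counting all 14,077 computed steps in which one molecule becomes another, none larger than 26 non-hydrogen atoms, the median of the corrections is 0.0 kcal/mol and four in five fall between -0.9 kcal/mol and +1.8 kcal/mol; so a step of no known class is estimated by its electronic reaction energy unchanged, with 1.8 kcal/mol as the margin. In this one class 99 steps are counted: median correction +1.9 kcal/mol, four fifths of them between +1.6 kcal/mol and +2.1 kcal/mol; the step told here stands inside that range. The reaction energy with zero-point energy of a further step of this class is estimated by its electronic reaction energy plus 1.9 kcal/mol, the margin being 0.3 kcal/mol, that range's farthest reach from its median; both margins are on the correction between the two kinds of energy, neither on the level's own error. Here the rule by the count of molecules leaves -43.1 kcal/mol as it stands, and the calculation gives -41.3 kcal/mol: a gap of 1.8 kcal/mol, inside that rule's margin of 1.8 kcal/mol. Worked with the class's median, -43.1 kcal/mol plus 1.9 kcal/mol comes to -41.2 kcal/mol, 0.1 kcal/mol from the computed -41.3 kcal/mol, inside the class's margin of 0.3 kcal/mol; the nearer estimate is the class's. B3LYP-D3(BJ)/def2-SVP puts this step's electronic reaction energy too high: on the same geometries ωB97M-V/def2-TZVP gives -52.6 kcal/mol.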